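The question: for the step `C/[N:5]=[CH:1]/[O:6][C:7](=O)C1OCCO1>>C[N:5]([CH:1]=[O:6])[C:7](=O)C1OCCO1`, which numbers can stand as its barrier, and how far apart do they lie?

The answer starts at N5, which carries a methyl group and is double-bonded to C1. C1 carries one hydrogen and O6. O6 bridges C1 and C7. C7 is a carbonyl carbon, and its remaining neighbour is a ring carbon. That ring has five members, two of them oxygen atoms. On the right-hand side, C7 is bonded to N5, and O6 is the oxygen of a formyl group on C1. So N5-C7 forms and O6-C7 breaks in the same step. C1-O6 rises to a double bond, and C1-N5 drops to a single bond. The step drawn here, read from left to right, is a Mumm rearrangement.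

How high is the saddle point between these two structures? Which kind of energy does that height refer to, and from which minimum is it counted? Unless something else is named, an energy here is an electronic energy at ωB97M-V/def2-TZVP on geometries from B3LYP-D3(BJ)/def2-SVP in the gas phase, and a barrier is counted from the reactant at its lowest located minimum. Here the calculation finds a barrier in electronic energy above the reactant at its lowest located minimum at ωB97M-V/def2-TZVP//B3LYP-D3(BJ)/def2-SVP in the gas phase that comes to 19.4 kcal/mol.

What changes when the vibrations of the molecule enter? Zero-point energy is the vibrational energy that a molecule keeps even in its lowest vibrational state. This saddle point then has a barrier in electronic energy with zero-point energy above the reactant at its lowest located minimum at ωB97M-V/def2-TZVP//B3LYP-D3(BJ)/def2-SVP in the gas phase that comes to 18.7 kcal/mol. The thermal terms come next. With them the step shows a barrier in enthalpy above the reactant at its lowest located minimum at ωB97M-V/def2-TZVP//B3LYP-D3(BJ)/def2-SVP in the gas phase that comes to 18.3 kcal/mol.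

Where does the free energy place the same saddle point? In the calculation the step has a barrier in free energy (harmonic, 1 atm) above the reactant at its lowest located minimum at ωB97M-V/def2-TZVP//B3LYP-D3(BJ)/def2-SVP in the gas phase that comes to 19.9 kcal/mol. The low modes can be treated in a second way. That treatment brings a barrier in free energy (low modes after Grimme, 1 atm) above the reactant at its lowest located minimum at ωB97M-V/def2-TZVP//B3LYP-D3(BJ)/def2-SVP in the gas phase that comes to 19.5 kcal/mol. One setting remains, the standard state. It yields two further figures, a barrier in free energy (harmonic, 1 M) above the reactant at its lowest located minimum at ωB97M-V/def2-TZVP//B3LYP-D3(BJ)/def2-SVP in the gas phase that comes to 19.9 kcal/mol and a barrier in free energy (low modes after Grimme, 1 M) above the reactant at its lowest located minimum at ωB97M-V/def2-TZVP//B3LYP-D3(BJ)/def2-SVP in the gas phase that comes to 19.5 kcal/mol.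

From where is all this counted? Every barrier so far is counted from the reactant minimum named above. The minimum at the reactant end of the path is a starting point of its own. The question now returns to bare electronic energy. Counted from that end of the path, the step has a barrier in electronic energy above the minimum at the reactant end of the path at ωB97M-V/def2-TZVP//B3LYP-D3(BJ)/def2-SVP in the gas phase that comes to 18.7 kcal/mol.

Where does the step lead? The product `C[N:5]([CH:1]=[O:6])[C:7](=O)C1OCCO1` has both C1 and C7 bonded to N5, each of them a carbonyl carbon. The step has a reaction energy of -16.2 kcal/mol in electronic energy between the minima at the two ends of the path at ωB97M-V/def2-TZVP//B3LYP-D3(BJ)/def2-SVP in the gas phase. The path shows a reaction energy of -19.1 kcal/mol in electronic energy between the minima at the two ends of the path at B3LYP-D3(BJ)/def2-SVP in the gas phase.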